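A: Start from the reactant as drawn, `C[CH-:4]/[NH+:9]=[CH:7]\[N:6]=[CH2:1]`. C4 carries a methyl group and a formal negative charge, and it sits next to N9, which bears a hydrogen and the formal positive charge. N9 is double-bonded to C7, C7 is joined to N6, and N6 is double-bonded to the methylene end C1.

B: So the two ends of the chain are C4 and C1. What does the product show?

A: `C[CH:4]1[CH2:1][N:6]=[CH:7][NH:9]1`. C4-C1 forms, so a ring closes, and as drawn it has five members. C1-N6 and C7-N9 drop to single bonds, and C7-N6 rises to a double bond. The methyl group stays on C4 and the hydrogen stays on N9.

B: One new bond, and the formal charges are gone in the product. On which structures do the energies stand?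

A: The saddle point and the minima on both sides were optimised at B3LYP-D3(BJ)/def2-SVP. The other levels are single points on those structures.

B: Then the open questions. How high is the climb to the ring closure? How much of it belongs to the dispersion term? What does the step to another level do to it?

A: The convention comes ahead of any number: barriers are counted from the minimum at the reactant end of the path; unless something else is named they are given in electronic energy, in the gas phase, at B3LYP-D3(BJ)/def2-SVP.

B: Take the dispersion term, then.

A: For this saddle point, at B3LYP-D3(BJ)/def2-SVP, in electronic energy, the D3(BJ) dispersion term moves the barrier, counted from the minimum at the reactant end of the path, by 0.6 kcal/mol, which counts as about the same.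

B: And the other level?

A: Here, in electronic energy in the gas phase, the change from B3LYP-D3(BJ)/def2-SVP to ωB97M-V/def2-TZVP//B3LYP-D3(BJ)/def2-SVP lowers the barrier, counted from the minimum at the reactant end of the path, by 2.0 kcal/mol.

B: Now the barriers themselves, side by side.

A: For the closure of C4-C1, keeping the structures of the saddle point and of the minima on both sides as B3LYP-D3(BJ)/def2-SVP gave them, the barrier in electronic energy above the minimum at the reactant end of the path in the gas phase is 5.9 kcal/mol at B3LYP-D3(BJ)/def2-SVP, 6.5 kcal/mol at B3LYP/def2-SVP and 3.9 kcal/mol at ωB97M-V/def2-TZVP.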